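Which bonds change in the step `C[C@H:5]1[CH:6]=[C:1](c2cccc(Cl)c2)[CH2:8][C:9](=O)[O:3]1>>C/[CH:5]=[CH:6]/[C:1](c1cccc(Cl)c1)=[CH2:8].O=[C:9]=[O:3]`, and what is its barrier?

C8-C9 breaks and C5-O3 breaks. Neither bond is replaced by a new link between atoms that were apart: the other four changes are changes of bond order along the existing skeleton. C8-C1 rises to a double bond, C6-C5 rises to a double bond and O3-C9 rises to a double bond, while C1-C6 drops to a single bond.

The reactant `C[C@H:5]1[CH:6]=[C:1](c2cccc(Cl)c2)[CH2:8][C:9](=O)[O:3]1` is a six-membered lactone, and its ring runs C5, C6, C1, C8, C9, O3 and back to C5. C5 carries the methyl group and one hydrogen and is the stereocentre of the ring. C1 carries the meta-chlorophenyl group and is doubly bonded to C6. C8 is the ring methylene, joined to C1 and to the carbonyl carbon C9. O3 is the ring oxygen, singly bonded to C9 and to C5.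

Those two cuts divide the ring into two fragments. The four labelled carbons C5, C6, C1 and C8 become the diene `[CH2:8]=[C:1](/[CH:6]=[CH:5]/C)c1cccc(Cl)c1`, in which C6-C5 and C8-C1 are the double bonds and C1-C6 is the single bond between them. As drawn, the methyl group on C5 stands trans to C1 across the double bond at C6-C5, and C5 is a stereocentre no longer. The other fragment is C9 with O3 and the carbonyl oxygen: this is carbon dioxide, `O=[C:9]=[O:3]`, in which C9 bears two double bonds. The methyl group and the aryl group are carried along on their carbons, and their own bonds stay as drawn. The step thus turns one molecule into two, and the height of its saddle point is the next question.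

No structure was relaxed in a solvent: each number there rests on single points at the gas-phase geometries and is set against the gas phase; energies are electronic, at B3LYP-D3(BJ)/def2-SVP, the barrier counted from the minimum at the reactant end of the path; 0.5 kcal/mol or less counts as about the same. For this ring opening the calculation gives a barrier of 31.8 kcal/mol in the gas phase. With the conductor-like model, acetonitrile lowers the barrier by 2.8 kcal/mol; toluene lowers it by 1.4 kcal/mol. With SMD, acetonitrile lowers the barrier by 1.8 kcal/mol; toluene lowers it by 0.7 kcal/mol. The two continuum models part most for acetonitrile: SMD gives a barrier 1.0 kcal/mol higher than the conductor-like model. Charges are IAO charges. The labelled atoms are the ring carbons C5, C6, C1, C8 and C9 and the ring oxygen O3, and the bonds that change at them are C8-C9, C5-O3, C8-C1, C6-C5, O3-C9 and C1-C6. Signs aside, the labelled atoms bear 0.23 e more charge at the transition state than at the reactant end of the path. In every 100 steps computed alike whose labelled atoms bear over 0.10 e more charge, signs aside, at the transition state, acetonitrile in the conductor-like model lowers the barrier in 71, raises it in 9 and leaves it about the same in 20: this step belongs to the 71 with the lower barrier; in SMD acetonitrile lowers this step's barrier.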